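`CS[C:5](=[S:2])[O:9][C@@H:3](C(C)(C)C)[CH2:1][N+](=O)[O-]`

The bonds change in a ring of six atoms, H1, C1, C3, O9, C5 and S2, at the transition state of this step: `CS[C:5](=[S:2])[O:9][C@@H:3](C(C)(C)C)[CH2:1][N+](=O)[O-]>>CS[C:5]([SH:2])=[O:9].CC(C)(C)/[CH:3]=[CH:1]\[N+](=O)[O-]`.

As drawn, from left to right, this step is a Chugaev elimination.

Read around the ring. C1 carries the nitro group and H1; C3 carries the tert-butyl group and the oxygen O9; C5 carries the doubly bonded sulfur S2. H1-S2 forms and H1-C1 breaks. C3-O9 breaks as well. C1-C3 rises to a double bond, O9-C5 rises to a double bond, and C5-S2 drops to a single bond. What comes out is `CSC(=O)S` and `CC(C)(C)/C=C\[N+](=O)[O-]`.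

That is one saddle point, yet what number belongs in my notes as its barrier? How high is it in bare electronic energy? Which way does each further term push that number, and how far?

For reference, energies are given in electronic energy at ωB97M-V/def2-TZVP//B3LYP-D3(BJ)/def2-SVP in the gas phase, unless something else is named, and a barrier is counted from the reactant at its lowest located minimum. For this saddle point the calculation has a barrier in electronic energy above the reactant at its lowest located minimum at ωB97M-V/def2-TZVP//B3LYP-D3(BJ)/def2-SVP in the gas phase that comes to 47.3 kcal/mol.

Now the zero-point term: going from electronic energy to electronic energy with zero-point energy at B3LYP-D3(BJ)/def2-SVP in the gas phase lowers the barrier, counted from the reactant at its lowest located minimum, by 5.6 kcal/mol. With that term included, we have a barrier in electronic energy with zero-point energy above the reactant at its lowest located minimum at ωB97M-V/def2-TZVP//B3LYP-D3(BJ)/def2-SVP in the gas phase that comes to 41.7 kcal/mol.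

Enthalpy is the next kind of energy on the ladder: going from electronic energy to enthalpy at B3LYP-D3(BJ)/def2-SVP in the gas phase lowers the barrier, counted from the reactant at its lowest located minimum, by 5.3 kcal/mol. The step itself has a barrier in enthalpy above the reactant at its lowest located minimum at ωB97M-V/def2-TZVP//B3LYP-D3(BJ)/def2-SVP in the gas phase that comes to 42.0 kcal/mol.

The free energy of activation is the difference in free energy between the transition state and the reactant, at a given temperature and standard state.

Taking the harmonic treatment, going from electronic energy to free energy (harmonic, 1 atm) at B3LYP-D3(BJ)/def2-SVP in the gas phase lowers the barrier, counted from the reactant at its lowest located minimum, by 6.3 kcal/mol. The step then has a barrier in free energy (harmonic, 1 atm) above the reactant at its lowest located minimum at ωB97M-V/def2-TZVP//B3LYP-D3(BJ)/def2-SVP in the gas phase that comes to 40.9 kcal/mol.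

The low modes get their own treatment next: going from electronic energy to free energy (low modes after Grimme, 1 atm) at B3LYP-D3(BJ)/def2-SVP in the gas phase lowers the barrier, counted from the reactant at its lowest located minimum, by 6.0 kcal/mol. With that treatment the step has a barrier in free energy (low modes after Grimme, 1 atm) above the reactant at its lowest located minimum at ωB97M-V/def2-TZVP//B3LYP-D3(BJ)/def2-SVP in the gas phase that comes to 41.3 kcal/mol.

The standard state is the remaining choice. With the other standard state, the harmonic route gives a barrier in free energy (harmonic, 1 M) above the reactant at its lowest located minimum at ωB97M-V/def2-TZVP//B3LYP-D3(BJ)/def2-SVP in the gas phase that comes to 40.9 kcal/mol. The route through the low modes gives a barrier in free energy (low modes after Grimme, 1 M) above the reactant at its lowest located minimum at ωB97M-V/def2-TZVP//B3LYP-D3(BJ)/def2-SVP in the gas phase that comes to 41.3 kcal/mol.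

Where does the step lead?

The step has a 14.3 kcal/mol reaction energy in electronic energy between the minima at the two ends of the path at B3LYP-D3(BJ)/def2-SVP in the gas phase.

The same step has a 16.1 kcal/mol reaction energy in electronic energy between the minima at the two ends of the path at ωB97M-V/def2-TZVP//B3LYP-D3(BJ)/def2-SVP in the gas phase.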